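Take the drawing as it stands: `COC[C:6](=[O:2])[Si:5](C)(C)C>>COC[C:6][O:2][Si:5](C)(C)C`. On the left, C6 is a carbonyl carbon, double-bonded to O2, with two further neighbours: the silicon atom Si5 and a methylene carbon. That methylene carbon carries a methoxy group, and the oxygen of this group is a separate atom from O2 and bears no label. Together, the methylene carbon and the methoxy group make up a methoxymethyl arm on C6. Si5 carries three methyl groups as well as its bond to C6, giving it four carbon neighbours and no oxygen neighbour. O2 has C6 as its one neighbour. The molecule has no ring and no formal charge, and none of C6, O2 and Si5 carries a hydrogen. The step drawn here, read from left to right, is a 1,2-shift of silicon from carbon to oxygen in an acylsilane. The changes all lie among the three atoms Si5, C6 and O2. The Si5-O2 bond forms. The Si5-C6 bond breaks. The C6-O2 bond drops to a single bond. Nothing changes within the three methyl groups or the methoxymethyl arm. What is new in the product, `COC[C:6][O:2][Si:5](C)(C)C`, is the link from oxygen to silicon: O2 now bears two single bonds, one to C6 and one to Si5. C6 is left with two bonds as drawn, one to O2 and one to the methylene carbon, and is a carbene carbon. The product, too, has no ring and no formal charge. Geometries from B3LYP-D3(BJ)/def2-SVP; on them electronic energies in the gas phase, barriers from the reactant at its lowest located minimum. This step's barrier reads 39.7 kcal/mol at B3LYP-D3(BJ)/def2-SVP and 35.6 kcal/mol at B3LYP-D3(BJ)/def2-TZVP, a move by -4.1 kcal/mol. In its class, 43 steps computed alike, the same change comes to -3.6 kcal/mol in the median and to between -3.9 kcal/mol and -3.2 kcal/mol in eight of ten: this step lies under the lower end of that span. In eight of ten or more of these steps the class's median, added to the barrier at B3LYP-D3(BJ)/def2-SVP, gave the barrier at B3LYP-D3(BJ)/def2-TZVP to within 0.4 kcal/mol: on a next step of the class computed alike allow for that much. This step's own sum, 36.1 kcal/mol, misses its barrier at B3LYP-D3(BJ)/def2-TZVP by 0.5 kcal/mol: more than the allowance; taken as it is, the barrier at B3LYP-D3(BJ)/def2-SVP misses that at B3LYP-D3(BJ)/def2-TZVP by 4.1 kcal/mol; this step is one of the 43 steps counted.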